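How does the silyl group get from one end of this side chain to the other?

That is a good thing to ask, and the place to begin is the drawing itself, so let us read it slowly: `c1cc(/[CH:8]=[CH:9]\[CH2:7][SiH3:4])co1>>c1cc([C@@H:8]([SiH3:4])[CH:9]=[CH2:7])co1`.

Take the left side. A furan ring, five-membered with one oxygen, hangs on C8 through one of its carbons. C8 also carries a hydrogen and is double-bonded to C9. C9 carries a hydrogen of its own and is joined by a single bond to C7, a methylene carbon, and C7 holds the silyl group through Si4. So the three carbons C8, C9 and C7 form a chain with the ring at one end and silicon at the other. Now the right side. Si4 stands on C8, next to the ring, and C8 keeps its hydrogen and has a single bond to C9. C7 is now a methylene end, double-bonded to C9.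

As drawn, from left to right, this step is a 1,3-silyl shift of an allylsilane.

Reading the two sides against each other, Si4-C8 forms and Si4-C7 breaks. C7-C9 rises to a double bond, and C9-C8 drops to a single bond. The drawing tells us which bonds change. For the rest we turn to the calculation, and we walk the path from the reactant end. What follows is electronic energy at B3LYP-D3(BJ)/def2-SVP in the gas phase wherever nothing else is named, with each barrier counted from the minimum at the reactant end of the path. Bond orders are Wiberg bond orders in the IAO basis.

Watch Si4 and its distances to C7 and C8. At 25% of the stretch of the path in which the bonds change the electronic energy at B3LYP-D3(BJ)/def2-SVP in the gas phase is 39.2 kcal/mol above the minimum at the reactant end of the path, with Si4-C8 at 2.60 Å (bond order 0.07), Si4-C7 at 2.14 Å (0.60).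

Where does the transition state lie? The transition state comes at 49% of the stretch of the path in which the bonds change.

How high does it stand? The step has a barrier in electronic energy above the minimum at the reactant end of the path at B3LYP-D3(BJ)/def2-SVP in the gas phase that comes to 49.2 kcal/mol. Beside it stands a barrier in electronic energy above the minimum at the reactant end of the path at ωB97M-V/def2-TZVP//B3LYP-D3(BJ)/def2-SVP in the gas phase that comes to 48.4 kcal/mol.

How far have the bonds moved by then? The two forming and breaking bonds have made 50% of their change in bond order at the transition state, on average: by that measure (under 40% early, over 60% late) it is central; where it lies on the way, in per cent of the stretch, is another measure.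

Which of Si4-C7 and Si4-C8 has come further at that point? Si4-C7 is further along than Si4-C8 at the transition state.

And over the whole stretch, do these two bonds change together or one after the other? Along the path Si4-C7 changes before Si4-C8.

Let us place each bond on the stretch. Si4-C7 reaches half of its change at 33% of the stretch of the path in which the bonds change, and Si4-C8 reaches half of its change at 66% of that stretch. As for the profile, the path has a single stage.

Stay with silicon, and look at Si4-C8 and Si4-C7 again. At 97% of the stretch of the path in which the bonds change the electronic energy at B3LYP-D3(BJ)/def2-SVP in the gas phase is 22.6 kcal/mol above the minimum at the reactant end of the path, with Si4-C8 at 1.99 Å (bond order 0.79), Si4-C7 at 2.87 Å (0.04).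

At 97% of that stretch the path is not yet at its end: the energy there lies 15.2 kcal/mol above the minimum at the product end of the path. The step comes with a 7.4 kcal/mol reaction energy in electronic energy between the minima at the two ends of the path at B3LYP-D3(BJ)/def2-SVP in the gas phase.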